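Let us put `N[NH:9][CH2:4][C@@H:6](O)[CH:7]=O` on the board and read what hangs where. N9 is the inner nitrogen of a hydrazine unit: it carries one hydrogen, an amino group, and the methylene carbon C4. C4 is joined to C6, the stereocentre, which bears a hydroxyl group and the aldehyde carbon C7. On the other side of the arrow we have `O[CH:6]=[CH2:4]` and `N[NH:9][CH:7]=O`. N9-C7 forms. C6-C7 breaks, and C4-N9 breaks. C6-C4 rises to a double bond. The formyl group moves from carbon to nitrogen, and the two carbons that remain leave as the enol. The reacting atoms N9, C4, C6 and C7 form a ring of four atoms at the transition state.

What would one say from the drawing alone? The forecaster reasoned that a four-centre arrangement overlaps poorly and that losing two sigma bonds for one new sigma bond should be costly. It reasoned that the hydroxyl group on C6 and the second nitrogen on N9 would help somewhat, and it expected no strong push from either, so the barrier should be high. The forecaster pictured N9 going for the carbonyl carbon C7 at the start, so that C7 would take on tetrahedral character. It expected the carbonyl group then to re-form and push out C6, so that C6-C7 would lengthen before C4-N9 lets go. The forecaster concluded that such a sequence would give the path two stages. It expected a central transition state, with the new bond largely made and the breaking bonds only partly stretched.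

Now we walk the path. Two conventions before any number goes on the board: the level is B3LYP-D3(BJ)/def2-SVP in the gas phase and the energies are given in electronic energy, unless something else is named; a barrier is counted from the minimum at the reactant end of the path. And by bond order is meant the Wiberg bond order in the IAO basis.

We begin at the reactant end and look at the distance between nitrogen and the aldehyde carbon, and at the two sigma bonds that have to go: 1% into the stretch of the path in which the bonds change, the electronic energy at B3LYP-D3(BJ)/def2-SVP in the gas phase stands at 9.9 kcal/mol above the minimum at the reactant end of the path; N9-C7 is 2.28 Å long (bond order 0.13), C6-C7 is 1.54 Å long (0.93), C4-N9 is 1.47 Å long (0.98).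

Next we ask where the top lies. In the calculation, the transition state comes at 65% of the stretch of the path in which the bonds change. At that top the climb comes out as a barrier in electronic energy above the minimum at the reactant end of the path at B3LYP-D3(BJ)/def2-SVP in the gas phase that comes to 56.9 kcal/mol. On the same geometries, the second level yields a barrier in electronic energy above the minimum at the reactant end of the path at ωB97M-V/def2-TZVP//B3LYP-D3(BJ)/def2-SVP in the gas phase that comes to 62.0 kcal/mol. Concerning the height, the blind forecast of 48.0 kcal/mol for the barrier in electronic energy above the minimum at the reactant end of the path at B3LYP-D3(BJ)/def2-SVP in the gas phase lies 8.9 kcal/mol under the calculated value. As to the place of the top, the blind forecast that the transition state would be central holds: judged by how far the bond changes have come, the transition state is central.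

Beyond the top, we look at the same three bonds again, on the product side of the ridge: 74% into the stretch of the path in which the bonds change, the electronic energy at B3LYP-D3(BJ)/def2-SVP in the gas phase stands at 51.0 kcal/mol above the minimum at the reactant end of the path; N9-C7 is 1.50 Å long (bond order 0.90), C6-C7 is 2.10 Å long (0.24), C4-N9 is 2.22 Å long (0.15).

How do the bond changes line up along the way? For the new bond and the carbon-carbon bond there is a clear answer: along the path N9-C7 changes before C6-C7. On the two breaking bonds, the blind forecast that C6-C7 would change before C4-N9 along the path has the numbers leaning against it: just beyond the top they put C4-N9 ahead, though not by enough on every measure for a firm call. The forecast that the path would run in two stages does not hold: the path runs in one stage.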